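You asked: when this diene and this aldehyde join into a six-membered ring, which way round and in which arrangement does the barrier come out lowest?

Let us begin with what is drawn, before any energy. The diene is `COC/[CH:7]=[CH:5]/[CH:4]=[CH:2]/C`. Its four chain carbons run C7, C5, C4, C2, with double bonds at C7-C5 and C4-C2. C2 carries a methyl group. C7 carries a methoxymethyl group, whose oxygen sits on the carbon next to C7. The aldehyde is `FC[CH:1]=[O:8]`. Its C1 is double-bonded to O8 and carries a fluoromethyl group.

Two bonds form, one at each end of the diene, and the reacting atoms make a ring of six atoms at the transition state. C1-O8 drops to a single bond, C7-C5 and C4-C2 drop to single bonds, and C5-C4 rises to a double bond.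

The fork lies in which end meets which atom. On paths 3 and 4, C1 bonds to C7 and O8 bonds to C2. Path 4 is `COC/[CH:7]=[CH:5]/[CH:4]=[CH:2]/C.FC[CH:1]=[O:8]>>COC[C@@H:7]1[CH:5]=[CH:4][C@H:2](C)[O:8][C@H:1]1CF`. On paths 1 and 2 the pairing is swapped: C1 bonds to C2 and O8 bonds to C7. Path 2 is `COC/[CH:7]=[CH:5]/[CH:4]=[CH:2]/C.FC[CH:1]=[O:8]>>COC[C@@H:7]1[CH:5]=[CH:4][C@H:2](C)[C@@H:1](CF)[O:8]1`. Each pairing comes in two forms: path 1 and path 3 go through endo transition states, path 2 and path 4 through exo ones.

What would one expect from these structures alone? The forecaster reasoned that the methyl group on C2 would enrich the far terminus C7 and make it the better nucleophile toward C1. It reasoned that the methoxymethyl group would not reverse this. The carbon-carbon bond should then form at C7, and O8 should take C2. Paths 3 and 4 should therefore lie below paths 1 and 2. The forecaster argued that the fluoromethyl group would gain nothing in an endo position. It thought that the outside groups on both diene ends would press on an endo group, and that an exo group would avoid this. Each exo path should thus lie below its endo partner. The forecaster expected that path 4 would have the smallest barrier, with path 3, path 2 and path 1 coming after it in that order.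

Unless the sentence names something else, read every energy as electronic energy at ωB97M-V/def2-TZVP on geometries from B3LYP-D3(BJ)/def2-SVP in the gas phase and every barrier as measured from the separated molecules. On the ordering of the four barriers: the blind forecast that the barriers would rise in the order path 4, path 3, path 2 and path 1 does not hold: in rising order of the barrier in electronic energy above the separated molecules at ωB97M-V/def2-TZVP//B3LYP-D3(BJ)/def2-SVP in the gas phase: path 3, 19.1 kcal/mol; path 1, 20.8 kcal/mol; path 4, 22.8 kcal/mol; path 2, 24.2 kcal/mol.

Now follow each path to its transition state. Here the bond orders are of Wiberg's kind, in the IAO basis and the charges are IAO charges, at B3LYP-D3(BJ)/def2-SVP. Take the two new bonds in turn, path by path: path 4, path 2, path 1, path 3.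

C7-C1 has covered 46% of the way to its product bond order at the transition state of path 4, and C2-O8 has covered 37% of the way to its product bond order. C2-C1 has covered 45% of the way to its product bond order at the transition state of path 2, and C7-O8 has covered 35% of the way to its product bond order. C2-C1 has covered 48% of the way to its product bond order at the transition state of path 1, and C7-O8 has covered 34% of the way to its product bond order. C7-C1 has covered 48% of the way to its product bond order at the transition state of path 3, and C2-O8 has covered 35% of the way to its product bond order.

Placed on the whole reaction path, the transition state of path 4 is central, and the transition state of path 2 is early. In the same terms, the transition state of path 1 is central, and the transition state of path 3 is central.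

In the calculation, the charges at the two diene ends are -0.17 e on C7 at the transition state of path 4 and 0.04 e on C2. Next come -0.13 e on C2 at the transition state of path 2 and 0.01 e on C7. Beside them stand -0.12 e on C2 at the transition state of path 1 and 0.01 e on C7. The fourth pair is -0.16 e on C7 at the transition state of path 3 and 0.04 e on C2.

Now the two endo paths side by side. Path 3 is favoured over path 1, of the paths computed, and the barrier in electronic energy above the separated molecules at ωB97M-V/def2-TZVP//B3LYP-D3(BJ)/def2-SVP in the gas phase of path 3 lies 1.7 kcal/mol below that of path 1. Set beside the two exo paths, the barrier in electronic energy above the separated molecules at ωB97M-V/def2-TZVP//B3LYP-D3(BJ)/def2-SVP in the gas phase of path 4 lies 3.7 kcal/mol above that of path 3, and the barrier in electronic energy above the separated molecules at ωB97M-V/def2-TZVP//B3LYP-D3(BJ)/def2-SVP in the gas phase of path 2 lies 5.1 kcal/mol above that of path 3.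

The calculation also holds a second set of barriers. That set has a 16.2 kcal/mol barrier in electronic energy above the separated molecules at B3LYP-D3(BJ)/def2-SVP in the gas phase on path 4 and a 16.5 kcal/mol barrier in electronic energy above the separated molecules at B3LYP-D3(BJ)/def2-SVP in the gas phase on path 2. It also has a 14.2 kcal/mol barrier in electronic energy above the separated molecules at B3LYP-D3(BJ)/def2-SVP in the gas phase on path 1 and a 13.3 kcal/mol barrier in electronic energy above the separated molecules at B3LYP-D3(BJ)/def2-SVP in the gas phase on path 3.

Now the products. In rising order of the reaction energy in electronic energy between the separate, relaxed molecules of the two sides at ωB97M-V/def2-TZVP//B3LYP-D3(BJ)/def2-SVP in the gas phase: path 3, -31.8 kcal/mol; path 4, -30.1 kcal/mol; path 1, -29.0 kcal/mol, and path 2, -29.0 kcal/mol, about the same.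

Does the reaction energy go along with the barrier here?

Among the four paths, in four of the five pairs that differ in both, the lower barrier in electronic energy above the separated molecules at ωB97M-V/def2-TZVP//B3LYP-D3(BJ)/def2-SVP in the gas phase goes with the lower reaction energy between the separate, relaxed molecules of the two sides, in the other one with the higher; in one further pair the barrier differs though the reaction energy does not.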